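`CC(=O)[C:4]1=[CH:3][CH:2]=[CH:6][C@H:8]1[Si:5](C)(C)C>>CC(=O)[C:4]1([Si:5](C)(C)C)[CH:3]=[CH:2][CH:6]=[CH:8]1`

`C[Si:5](C)(C)[C@@H:8]1[CH:6]=[CH:2][CH:3]=[C:4]1c1ccco1>>C[Si:5](C)(C)[C:4]1(c2ccco2)[CH:8]=[CH:6][CH:2]=[CH:3]1`

The two reactions shown share their class: either one, taken from left to right as drawn, is a [1,5]-sigmatropic shift of a silyl group around a cyclopentadiene ring.

The single change between the two structures is the group on C4: an acetyl group in the acetyl member, a 2-furyl group in the 2-furyl member. On the left-hand side of each reaction stands a cyclopentadiene ring in which C8 is the saturated ring carbon, bearing a hydrogen atom and a trimethylsilyl group bound through Si5. On the right-hand side stands a cyclopentadiene ring in which C4 is the saturated ring carbon, bearing Si5 and the varied group, while C8 is now a doubly bonded ring carbon with its hydrogen atom. In both reactions the Si5-C4 bond forms and the Si5-C8 bond breaks. Within the ring, C4-C3 and C2-C6 drop to single bonds, and C3-C2 and C8-C6 rise to double bonds. The varied group is attached to C4 on both sides, an atom whose bonds change. On the left-hand side it stands next to C8, the carbon bound to Si5; on the right-hand side it shares C4 with Si5.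

Only the kind of energy changes; level and medium stay B3LYP-D3(BJ)/def2-SVP and the gas phase; the same structures, optimised at B3LYP-D3(BJ)/def2-SVP, are used for both kinds of energy, and the harmonic frequencies come from that level; for both members the reaction energy is taken between the reactant and the product, each at its lowest located minimum, right-hand side less left-hand side; lower means more negative or less positive, and a lower member is named only where the two differ by more than 1.0 kcal/mol; each free energy is that of ideal gases at 1 atm and 298.15 K.

In electronic energy the reaction energy of the acetyl member is 5.4 kcal/mol and that of the 2-furyl member 7.5 kcal/mol: a difference of 2.1 kcal/mol, and the acetyl member lies lower.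

The acetyl member has a reaction energy of 6.3 kcal/mol in free energy, the 2-furyl member one of 7.8 kcal/mol; the acetyl member's reaction energy is the lower of the two, by 1.5 kcal/mol.

Run the 2-furyl member's reaction forwards and the acetyl member's backwards, on paper: the energy of that exchange is the 2-furyl member's reaction energy less the acetyl member's.

As the kind of energy changes, the acetyl member's reaction energy shifts by +0.9 kcal/mol, the 2-furyl member's by +0.3 kcal/mol; the difference between the two changes by 0.6 kcal/mol, from +2.1 kcal/mol to +1.5 kcal/mol.

Within the class (127 counted pairs from 106 reactions), a reaction energy shifts by 0.3 kcal/mol in the median, a difference by 0.4 kcal/mol (sizes only); eight in ten differences change by 0.7 kcal/mol at most; for the 108 pairs that can be ranked in electronic energy, the ranking in free energy is the same in 98, reversed in none and too close to call in 10; that count includes this pair.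

If a further pair from the class is to be judged, no correction is applied: the difference in electronic energy is taken over in free energy, and eight times out of ten that misses by 0.7 kcal/mol or less; in 98 of the 108 ranked pairs the lower member stays the same; here the difference is no steadier than a single reaction energy, whose median shift is 0.3 kcal/mol against 0.4 kcal/mol; the accuracy of the harmonic treatment is not what these counts test.

In this pair the difference changes by 0.6 kcal/mol, within the rule's 0.7 kcal/mol; in electronic energy as in free energy, the lower reaction energy belongs to the acetyl member.

How often such an estimate holds was counted on some computed cases of the class; for further cases it may hold less often.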